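`COC(=O)c1ccc([C:8]2=[CH:4][C:6](=O)[C@H:1]2OC)cc1`

The reactant is built on a four-membered ring of carbon atoms, and one of those carbons belongs to a ketone. C6 is that carbonyl carbon, and its two neighbours in the ring are C4 and C1. C1 carries a methoxy group and one hydrogen, and it is a stereocentre. C4 carries one hydrogen and is joined to C8 by the ring's double bond. C8 is bonded to C1 by a single bond and carries the aryl group, a benzene ring with a methyl ester on the carbon opposite the point of attachment. So the methoxy group and the aryl group stand on neighbouring ring carbons, and the methoxy-bearing carbon is also the neighbour of the carbonyl group.

As drawn, the step is `COC(=O)c1ccc([C:8]2=[CH:4][C:6](=O)[C@H:1]2OC)cc1>>COC(=O)c1ccc(/[C:8]([CH:4]=[C:6]=O)=[CH:1]\OC)cc1`.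

Read from left to right, the ring opens. C6-C1 breaks, and no new connection between atoms forms anywhere: reactant and product are isomers, and the other changes are a shift of double bonds. C6-C4 rises to a double bond, so C6 becomes the central carbon of a ketene, with double bonds to C4 and to its oxygen. C4-C8 drops to a single bond. C8-C1 rises to a double bond, so the aryl group and the methoxy group end up on the two ends of a new carbon-carbon double bond, an enol ether. The stereocentre at C1 is gone in the product, where C1 is a double-bond carbon bearing one hydrogen and the methoxy group. The aryl ring and its ester are drawn the same on both sides. How high is the pass from the closed ring to the open ketene?

Energies are electronic, at B3LYP-D3(BJ)/def2-SVP; the barrier is counted from the minimum at the reactant end of the path; each number in a solvent rests on single points at the gas-phase geometries and is set against the gas phase; 0.5 kcal/mol or less counts as about the same. For the ring opening, the calculation finds a barrier of 21.7 kcal/mol in the gas phase. For acetonitrile, the conductor-like model raises the barrier by 0.9 kcal/mol; SMD raises it by 1.2 kcal/mol. For toluene, the conductor-like model raises the barrier by 0.5 kcal/mol; SMD raises it by 0.9 kcal/mol: the first counts as about the same as in the gas phase. Between the two solvents in the conductor-like model the barrier differs by 0.4 kcal/mol, which counts as about the same. Charges are IAO charges. The labelled atoms are the ring carbons of the reactant, C1, C4, C6 and C8: at them C6-C1 breaks, C6-C4 and C8-C1 rise to double bonds, and C4-C8 drops to a single bond. Signs aside, the labelled atoms bear about as much charge at the transition state as at the reactant end of the path. In every 100 steps computed alike whose labelled atoms bear about as much charge, signs aside, at the transition state, acetonitrile in the conductor-like model lowers the barrier in 46, raises it in 18 and leaves it about the same in 36: this step belongs to the 18 with the higher barrier; in SMD acetonitrile raises this step's barrier.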